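Let us start with what is drawn. The diene `[CH2:2]=[CH:1]/[CH:3]=[CH:4]/F` carries a fluorine on C4, while C2 at the other terminus is a plain methylene end. The alkene `[CH2:5]=[C:7](Cl)C(=O)OC` has the chlorine and the methyl ester group both on C7, and C5 is its methylene end. C2-C5 forms and C4-C7 forms, so a cyclohexene ring closes. In the product C7 bears four non-hydrogen neighbours and sits next to the fluorinated C4. We are looking at the exo approach, with the reacting atoms in a ring of six at the saddle point.

What would one say without a computer? The forecaster reasoned that the ester group should make the alkene reactive and bring the barrier down. It reasoned that the load of groups on C7 and the fluorine on C4 would push it back up. For the reaction energy the forecaster argued that trading two pi bonds for two sigma bonds should release a lot of energy, and it thought that the packed neighbourhood of C7 and C4 would trim that gain.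

Now we need a convention: unless something else is named, an energy here is an electronic energy at ωB97M-V/def2-TZVP on geometries from B3LYP-D3(BJ)/def2-SVP in the gas phase, and a barrier is counted from the separated molecules. For this saddle point the calculation gives a 16.9 kcal/mol barrier in electronic energy above the separated molecules at ωB97M-V/def2-TZVP//B3LYP-D3(BJ)/def2-SVP in the gas phase. On the height of the climb, the blind forecast of 22.0 kcal/mol for the barrier in electronic energy above the separated molecules at ωB97M-V/def2-TZVP//B3LYP-D3(BJ)/def2-SVP in the gas phase was 5.1 kcal/mol too high. Across the whole step we find a reaction energy in electronic energy between the separate, relaxed molecules of the two sides at ωB97M-V/def2-TZVP//B3LYP-D3(BJ)/def2-SVP in the gas phase that comes to -48.4 kcal/mol. The blind forecast of -36.0 kcal/mol for the reaction energy in electronic energy between the separate, relaxed molecules of the two sides at ωB97M-V/def2-TZVP//B3LYP-D3(BJ)/def2-SVP in the gas phase was 12.4 kcal/mol too high.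

From where do we count? The two partners can meet in a complex, and from that zero the same saddle point shows a 19.8 kcal/mol barrier in electronic energy above the complex of the two partners at ωB97M-V/def2-TZVP//B3LYP-D3(BJ)/def2-SVP in the gas phase. At the geometry's own level, counted from the complex of the two partners the barrier in electronic energy at B3LYP-D3(BJ)/def2-SVP in the gas phase is 5.0 kcal/mol higher than counted from the separated molecules. The depth of the complex is no sharp number here: in a double-zeta basis close partners borrow each other's basis functions, and that lowers both the complex and the transition state by a few kcal/mol against the separated molecules.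

Next we keep the geometries and change only the level. On the geometries optimised at B3LYP-D3(BJ)/def2-SVP, the saddle point's and those of the minima on both sides, the barrier in electronic energy above the separated molecules in the gas phase comes to 9.4 kcal/mol at B3LYP-D3(BJ)/def2-SVP, 9.1 kcal/mol at B3LYP-D3(BJ)/6-31G(d), 7.6 kcal/mol at PBE0-D3(BJ)/def2-SVP and 16.9 kcal/mol at ωB97M-V/def2-TZVP. Taking the shifts one by one, set against B3LYP-D3(BJ)/def2-SVP, B3LYP-D3(BJ)/6-31G(d)//B3LYP-D3(BJ)/def2-SVP moves the barrier, counted from the separated molecules, by 0.3 kcal/mol, which counts as about the same, both in electronic energy in the gas phase. For the other functional in the same basis, set against B3LYP-D3(BJ)/def2-SVP, PBE0-D3(BJ)/def2-SVP//B3LYP-D3(BJ)/def2-SVP lowers the barrier, counted from the separated molecules, by 1.8 kcal/mol, both in electronic energy in the gas phase.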